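`N#C[C:9](C#N)=[CH:8][CH2:2][N:5]=[N+:6]=[N-:4]`

Two bonds to keep track of: N4-C9 has to be made and N5-C2 has to be broken, and the reaction as drawn is `N#C[C:9](C#N)=[CH:8][CH2:2][N:5]=[N+:6]=[N-:4]>>N#C[C:9](C#N)([CH:8]=[CH2:2])[N:4]=[N+:6]=[N-:5]`. As drawn, from left to right, this step is a [3,3]-sigmatropic shift of an allylic azide (Winstein rearrangement).

Start from the reactant, `N#C[C:9](C#N)=[CH:8][CH2:2][N:5]=[N+:6]=[N-:4]`, and walk along its chain. C9 carries two cyano groups and no hydrogen, and it is drawn with a double bond to C8. C8 carries one hydrogen and is joined by a single bond to C2. C2 is a methylene carbon with two hydrogens, and its remaining bond goes to N5, the azide nitrogen attached to carbon. The azide runs N5, N6, N4: N6 is the central nitrogen with the formal plus charge, and N4 is the terminal one with the formal minus charge.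

The product, `[CH2:2]=[CH:8][C:9](C#N)(C#N)[N:4]=[N+:6]=[N-:5]`, has these atoms linked differently. N4 is now bonded to C9, so the azide is attached through its other end: N4 is the nitrogen on carbon, N6 is still central with the plus charge, and N5 is the terminal nitrogen with the minus charge. C9 is now a quaternary carbon: it holds its two cyano groups, C8 and N4, and has no hydrogen. C8 and C2 make up a vinyl group with its methylene end at C2.

Now the account of the step. N4-C9 forms at the carbon with the cyano groups, and N5-C2 breaks at the methylene carbon. C2-C8 rises to a double bond. C8-C9 drops to a single bond. N5-N6 and N6-N4 are drawn double on both sides, so the drawing alone shows no change for them. The azide thus moves from one end of the three-carbon unit to the other, from C2 to C9, and the carbon-carbon double bond moves with it. At the reacting carbons, C9 bears the two cyano groups, C2 bears two hydrogens, and C8, between them, bears one hydrogen. The cyano groups stay on C9 in both structures, and their triple bonds are drawn alike on both sides.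

A bond's progress is the share made of its change in Wiberg bond order from end to end of the path; the energies, electronic, in the gas phase, at B3LYP-D3(BJ)/def2-SVP, count from the minimum at the reactant end of the path. The step has a barrier of 32.3 kcal/mol and a reaction energy of +14.6 kcal/mol. The saddle point in numbers: N4-C9 2.08 Å (bond order 0.37) and N5-C2 2.29 Å (bond order 0.25). On the mean the two forming and breaking bonds have come 57% of their way at the saddle point; the 72 steps of its class computed alike show a median of 52%, eight of ten between 49% and 54%: this step lies over the upper end of that span. These steps split at their median reaction energy, +3.5 kcal/mol: the less uphill half has its saddle points at a median of 50%, the other half at 54%: in this class the bonds have come less far at the saddle points of the less uphill steps; this step is of the more uphill half. Its class beside two others computed alike, in the order of their median reaction energies; each gives that median and the median of how far the bonds have come at the saddle points: a 1,3-dipolar cycloaddition of a nitrile imine to an alkyne, 163 steps: -107.9 kcal/mol, 15%; a 1,3-dipolar cycloaddition of a nitrile oxide to an imine, 49 steps: -33.2 kcal/mol, 24%; this step's class, 72 steps: +3.5 kcal/mol, 52%. Of every 100 steps of this step's class 0 have the bond in N4-C9's place further along at the saddle point, 90 the one in N5-C2's place, and in 10 the two are level or no call can be made; for this step no call can be made. In this step's class the bonds have come within 3 points of the class's median in eight of ten or more of the steps: so much to allow for on a next step of the class; less far the less uphill that next step is.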